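`C1CC(/[N:2]=[CH:3]/[C:9]2=[C:5]([CH3:7])CCC2)C1>>C1CC([NH:2]/[CH:3]=[C:9]2/CCC[C:5]2=[CH2:7])C1`

`N#Cc1cccc(/[N:2]=[CH:3]/[C:9]2=[C:5]([CH3:7])CCC2)c1>>N#Cc1cccc([NH:2]/[CH:3]=[C:9]2/CCC[C:5]2=[CH2:7])c1`

One class holds both reactions shown: taken from left to right as drawn, either one is a [1,5] sigmatropic shift of hydrogen from a methyl group, cis to the imine carbon and facing the lone pair of nitrogen, to the nitrogen of a 1-azadiene, giving a dienamine.

Both reactions share one carbon frame: a five-membered ring holding the double bond C5-C9, with the methyl carbon C7 on C5 and the imine carbon C3 on C9. On the left-hand side of each reaction stands this imine, with C3 double-bonded to N2 and H7 as one of the three hydrogens on C7. On the right-hand side stands the dienamine. For both reactions alike, N2-H7 forms and C7-H7 breaks. C7-C5 rises to a double bond, which makes C7 a methylene end on the ring. C9-C3 rises to a double bond, which ties C3 to the ring by a double bond outside it. C5-C9 drops to a single bond, and C3-N2 drops to a single bond, which leaves N2 an amine nitrogen carrying H7.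

The one group that changes is the substituent on N2: a cyclobutyl ring in the cyclobutyl member, a benzene ring bearing a cyano group in the 3-cyanophenyl member. On both sides this group is bonded directly through one ring carbon to N2, an atom whose bonds change. The cyano group of the 3-cyanophenyl member lies further off, on the ring carbon meta to the one bonded to N2.

The structures of reactants and products were optimised once, at B3LYP-D3(BJ)/def2-SVP, and both levels use them; one definition serves both members: right-hand side less left-hand side, taken between the reactant and the product, each at its lowest located minimum; which member has the lower, that is the more negative, reaction energy is said only for differences above 1.0 kcal/mol; only the level changes; the reaction energies stay electronic and in the gas phase.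

The reaction energies at B3LYP-D3(BJ)/def2-SVP are 6.7 kcal/mol (the cyclobutyl member) and 4.9 kcal/mol (the 3-cyanophenyl member); the difference comes to 1.8 kcal/mol, and the lower value belongs to the 3-cyanophenyl member.

At B3LYP-D3(BJ)/def2-TZVP the reaction energy of the cyclobutyl member is 7.3 kcal/mol and that of the 3-cyanophenyl member 6.2 kcal/mol: a difference of 1.1 kcal/mol, and the 3-cyanophenyl member lies lower.

Subtracting the cyclobutyl member's reaction energy from the 3-cyanophenyl member's gives the energy of a formal exchange: the 3-cyanophenyl member's reaction forwards, the cyclobutyl member's backwards.

Between B3LYP-D3(BJ)/def2-SVP and B3LYP-D3(BJ)/def2-TZVP the shifts in reaction energy are +0.6 kcal/mol for the cyclobutyl member, +1.3 kcal/mol for the 3-cyanophenyl member; the difference between the two changes by 0.7 kcal/mol, from -1.8 kcal/mol to -1.1 kcal/mol.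

For 161 counted pairs from 134 reactions of the class, a reaction energy shifts by 0.4 kcal/mol in the median, a difference by 0.4 kcal/mol (sizes only); eight in ten differences change by 1.1 kcal/mol at most; of 106 pairs with a lower member at B3LYP-D3(BJ)/def2-SVP, that member is still the lower at B3LYP-D3(BJ)/def2-TZVP in 95, the other one in none, and the call is too close in 11; the pairs counted for the class include this pair.

On a further pair from this class, carry the difference at B3LYP-D3(BJ)/def2-SVP over unchanged; eight times out of ten the difference at B3LYP-D3(BJ)/def2-TZVP lies within 1.1 kcal/mol of that; the lower member stays the lower in 95 of 106 pairs that can be ranked; here the difference is no steadier than a single reaction energy, whose median shift is 0.4 kcal/mol against 0.4 kcal/mol; the counts compare one setting with the other and give no verdict on either level.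

This pair's own difference changes by 0.7 kcal/mol between the two settings, within the rule's 1.1 kcal/mol; and the 3-cyanophenyl member keeps the lower reaction energy from B3LYP-D3(BJ)/def2-SVP to B3LYP-D3(BJ)/def2-TZVP.

How often such an estimate holds was counted on some computed cases of the class; for further cases it may hold less often.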